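What could the forecaster see? It saw two structures, the bonds that change, the level, the medium and what was asked. It saw no energy, no distance and no charge from the calculation, so whatever it said came from the drawings alone.

The drawings are these: `CC(=O)[CH:8]=[N+:2]=[N-:9].CCO[C:4]#[CH:3]>>CCO[C:4]1=[CH:3][N:9]=[N:2][C@H:8]1C(C)=O`. As drawn, from left to right, this step is a 1,3-dipolar cycloaddition of a diazo compound to an alkyne. Partner A is `CC(=O)[CH:8]=[N+:2]=[N-:9]`, which bears N2, C8 and N9, and partner B is `[CH:3]#[C:4]OCC`, which bears C3 and C4. Partner A carries an acetyl group on C8, and its chain of atoms runs from C8 through N2 to the terminal N9. Partner B carries an ethoxy group on C4, and C3 is the alkyne carbon that bears hydrogen. Two bonds form, C8-C4 and N9-C3. The product holds a ring of five atoms.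

The forecaster reasoned that the acetyl group would pull density out of the diazo unit. It also reasoned that the ethoxy group would push density onto C3. From this it inferred that C8 would suit C4 and that N9 would suit C3. The forecaster guessed a distance for each of the forming bonds. The forecaster thought both partners were activated by their groups, and it expected that activation to ease the barrier. A linear alkyne and a diazo unit that must bend should cost some energy all the same. The forecaster guessed a single value for the electronic barrier. The forecaster judged that the partial bonds would be appreciably formed at the saddle point, and it concluded that the transition state would be central.

What has to be known, item by item? The plainest matter comes ahead of the rest: does one saddle point connect the two sides? The path has a single stage, with a single imaginary frequency of 491i cm-1 at its saddle point.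

How long are the forming bonds at that point? The optimised structure has C8-C4 measuring 2.21 Å at the transition state. The forecast of 2.25 Å for C8-C4 came out 0.04 Å too long, which counts as a hit. The second forming bond needs the same check, and the saddle point has N9-C3 measuring 2.28 Å. The forecast of 2.40 Å for N9-C3 came out 0.12 Å too long, which counts as a hit. What scale do these distances have? The finished ring has C8-C4 measuring 1.50 Å at the product end of the path and N9-C3 measuring 1.41 Å.

A distance is one thing, and the amount of bond present at that distance is another. To ask about the second, the terms must be clear: the charges are IAO charges and the bond orders are of Wiberg's kind, in the IAO basis, at B3LYP-D3(BJ)/def2-SVP. The bond order of C8-C4 at the transition state, 0.30, and that of N9-C3, 0.28, are about the same. Among the bonds already present in the reactants, the saddle point has a bond order of 1.25 for C8-N2 at the transition state, a bond order of 2.43 for C4-C3 and a bond order of 2.34 for N2-N9. How far has each forming bond travelled on its way to the product? C8-C4 has made 31% of its change in bond order, and N9-C3 has made 24% of its change in bond order. The two forming bonds have made 28% of their change in bond order on average. Where, then, does the saddle point stand on the path? The blind forecast that the transition state would be central does not hold: the saddle point is early.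

Has any charge moved between the partners by this point? Partner A has given up 0.09 e of charge at the transition state, and partner B has taken up 0.09 e of charge at the transition state. What does C8 itself show along the way? Side by side stand a charge of -0.29 e on C8 at the reactant end of the path and a charge of -0.19 e on C8 at the transition state. Which pair of frontier orbitals stands nearer in energy? The gap from the HOMO of partner B to the LUMO of partner A at B3LYP-D3(BJ)/def2-SVP, 4.6 eV, is smaller than the gap from the HOMO of partner A to the LUMO of partner B at B3LYP-D3(BJ)/def2-SVP, 8.1 eV.

Energy is the open question now, and its terms must be fixed beforehand: the level is B3LYP-D3(BJ)/def2-TZVP//B3LYP-D3(BJ)/def2-SVP in the gas phase, the energies are given in electronic energy and a barrier is counted from the separated molecules, unless something else is named. What does it cost each partner to take up its shape at the saddle point? The electronic distortion energy of partner B at B3LYP-D3(BJ)/def2-SVP in the gas phase, 12.0 kcal/mol, is smaller than that of partner A, 20.0 kcal/mol. What do the distorted partners offer in return? The calculation has an electronic interaction energy of -16.9 kcal/mol between the two distorted partners at the transition state at B3LYP-D3(BJ)/def2-SVP in the gas phase. And how do the two ends of the step compare? Between them lies a -48.5 kcal/mol reaction energy at B3LYP-D3(BJ)/def2-TZVP//B3LYP-D3(BJ)/def2-SVP in the gas phase, in electronic energy, between the separate, relaxed molecules of the two sides.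

Does a surrounding medium move the climb? The barrier, counted from the separated molecules, rises by 1.6 kcal/mol on the way from the gas phase into the SMD (solvation model based on density) continuum model of acetonitrile, at B3LYP-D3(BJ)/def2-SVP, in electronic energy. The barrier, counted from the separated molecules, moves by 0.8 kcal/mol on the way from the gas phase into the SMD (solvation model based on density) continuum model of toluene, at B3LYP-D3(BJ)/def2-SVP, in electronic energy: the two values count as about the same.

The height of the barrier comes last, and a sceptic puts that question to more than one method. Level after level on the same structures (the saddle point and the minima on both sides, from B3LYP-D3(BJ)/def2-SVP), the barrier in electronic energy above the separated molecules in the gas phase reads 15.0 kcal/mol at B3LYP-D3(BJ)/def2-SVP, 17.4 kcal/mol at PBE0-D3(BJ)/def2-TZVP, 18.3 kcal/mol at ωB97X-D/def2-SVP, 22.0 kcal/mol at ωB97X-D/def2-TZVP and 18.5 kcal/mol at B3LYP-D3(BJ)/def2-TZVP. The blind forecast of 15.5 kcal/mol for the barrier in electronic energy above the separated molecules at B3LYP-D3(BJ)/def2-TZVP//B3LYP-D3(BJ)/def2-SVP in the gas phase came out 3.0 kcal/mol too low. On the same geometries the more reliable ωB97M-V/def2-TZVP gives this step a barrier of 19.2 kcal/mol and a reaction energy of -56.1 kcal/mol.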